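The 4-pyridyl member: `c1cc(C/[C:9](=[O+:1]/[O-:2])[CH2:7]c2ccncc2)ccn1>>c1cc(C/[C:9]([O:1][OH:2])=[CH:7]/c2ccncc2)ccn1`. The 2-furyl member: `c1coc(C/[C:9](=[O+:1]/[O-:2])[CH2:7]c2ccco2)c1>>c1coc(C/[C:9]([O:1][OH:2])=[CH:7]/c2ccco2)c1`.

Each of the two reactions drawn here, read from left to right, is a 1,4-shift of a hydrogen from the syn alkyl group of a carbonyl oxide to its end oxygen.

The two structures differ in both their rings, one of which is the ring on C7: in the 4-pyridyl member a six-membered ring with its nitrogen opposite the carbon bonded to C7, in the 2-furyl member a five-membered ring with its oxygen next to the carbon bonded to C7. C7 is the atom that loses H7, so this changed group stands directly on a reacting atom. The ring nitrogen of the 4-pyridyl member and the ring oxygen of the 2-furyl member gain and lose no bond as drawn. Each reactant is a carbonyl oxide: C9 carries a double bond to O1, O1 bears a positive formal charge and is bonded to O2, and O2 bears a negative formal charge. C7 is a methylene carbon, holding H7, a second hydrogen, the ring and C9. C9 also carries a second methylene group, which bears the same ring as C7 in each member and keeps its bonds in the reaction. The atoms H7, C7, C9, O1 and O2 form a chain that ends at the two atoms of the new bond. In both reactions the H7-O2 bond forms and the H7-C7 bond breaks. In the same step, C7-C9 rises to a double bond and C9-O1 drops to a single bond. Each product is an alkene with no formal charges, in which C9 bears a hydroperoxy group through O1, with the former H7 on O2, and C7 keeps its ring and one hydrogen.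

One set of geometries, from B3LYP-D3(BJ)/def2-SVP, serves both kinds of energy, and the harmonic frequencies come from there too; two barriers that lie 1.0 kcal/mol or less apart count as too close to call; a barrier means, for both members, the height above the reactant at its lowest located minimum; every barrier below is computed at B3LYP-D3(BJ)/def2-SVP in the gas phase; the zero-point-corrected energy is the electronic energy plus the zero-point energy of the harmonic vibrations. In electronic energy the calculation gives 18.7 kcal/mol for the 4-pyridyl member and 20.0 kcal/mol for the 2-furyl member; the gap is 1.3 kcal/mol, and the lower barrier is the 4-pyridyl member's. The 4-pyridyl member comes to a barrier of 16.2 kcal/mol in the zero-point-corrected energy, the 2-furyl member to one of 17.4 kcal/mol; the gap is 1.2 kcal/mol, and the lower barrier is the 4-pyridyl member's. Going from electronic energy to the zero-point-corrected energy, the barrier of the 4-pyridyl member moves by -2.5 kcal/mol, that of the 2-furyl member by -2.6 kcal/mol; taken as the 2-furyl member's barrier less the 4-pyridyl member's, the gap is +1.3 kcal/mol in electronic energy and +1.2 kcal/mol in the zero-point-corrected energy, a move of 0.1 kcal/mol. For the 82 pairs counted in this class, which 38 reactions make up, by size, the median move is 2.7 kcal/mol for a barrier and 0.2 kcal/mol for a gap, and eight gaps of ten move by 0.4 kcal/mol or less; 54 of the pairs have a gap that is called in electronic energy: in the zero-point-corrected energy the order is kept in 52 of these, turned round in none and too close to call in 2; this pair is among those counted. With a further pair of the class in view, the gap in the zero-point-corrected energy is usually found within 0.4 kcal/mol of the gap in electronic energy; the barriers themselves move at least twice as far: 2.7 kcal/mol in the median against 0.2 kcal/mol; these numbers are on the change of the kind of energy alone, not on how true the harmonic treatment is. This pair's gap moves by 0.1 kcal/mol, within the 0.4 kcal/mol that eight of ten keep; the 4-pyridyl member has the lower barrier in electronic energy and in the zero-point-corrected energy alike: the order holds.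

How often such an estimate holds was counted on some computed cases of the class; for further cases it may hold less often.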